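One look at the structures, `COC(=O)O[C:7]1=[CH:1][C@@H:9](C)[N:8]=[N:4][CH2:2]1>>COC(=O)O[C:7](/[CH:1]=[CH:9]\C)=[CH2:2].[N:8]#[N:4]`, sends the first thought to the six-membered ring with its two linked nitrogen atoms.

The step drawn here, read from left to right, is a retro-Diels-Alder loss of dinitrogen from a 3,6-dihydropyridazine to a diene.

What do the drawings themselves say? C7 bears an oxygen of the carbonate group and is joined by a double bond to C1. C1 is bonded to C9, which bears a methyl group and is bonded to N8. N8 is joined by a double bond to N4, and N4 is bonded to the methylene carbon C2, which is bonded to C7, so the ring is complete. On the other side of the arrow, C9-N8 and C2-N4 are gone, and N4 and N8, now joined by a triple bond, stand alone as dinitrogen. The four carbon atoms remain as a diene, with C9-C1 and C7-C2 drawn as double bonds and C1-C7 as a single bond.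

What would somebody expect from this alone? The forecaster reasoned that the stability of dinitrogen and the gain of conjugation in the diene would make the step strongly exergonic. It concluded that the transition state would be early. The methyl group on C9 and its neighbour C1 should stabilise partial radical or allylic character better than the plain methylene C2 could. The forecaster concluded that C9-N8 would be the longer of the two breaking bonds and that C2-N4 would be somewhat shorter. For the barrier, the forecaster reasoned that cyclic azo compounds of this ring size would lose dinitrogen under mild heating.

How high is the step? Now the energies: the level is ωB97M-V/def2-TZVP//B3LYP-D3(BJ)/def2-SVP in the gas phase and the energies are given in free energy (low modes after Grimme, 1 atm), unless something else is named; a barrier is counted from the reactant at its lowest located minimum. The calculation gives a 15.0 kcal/mol barrier in free energy (low modes after Grimme, 1 atm) above the reactant at its lowest located minimum at ωB97M-V/def2-TZVP//B3LYP-D3(BJ)/def2-SVP in the gas phase. The blind forecast of 28.0 kcal/mol for the barrier in free energy (low modes after Grimme, 1 atm) above the reactant at its lowest located minimum at ωB97M-V/def2-TZVP//B3LYP-D3(BJ)/def2-SVP in the gas phase was 13.0 kcal/mol too high. Between the two sides of the step stands a -49.3 kcal/mol reaction energy in free energy (low modes after Grimme, 1 atm) between the separate, relaxed molecules of the two sides at ωB97M-V/def2-TZVP//B3LYP-D3(BJ)/def2-SVP in the gas phase.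

How far do the two breaking bonds stretch? On the methyl-bearing side, the path runs from a C9-N8 distance of 1.50 Å at the reactant end of the path to a C9-N8 distance of 1.83 Å at the transition state. The forecast of 2.08 Å for C9-N8 was 0.25 Å too long. On the methylene side, the optimised structures have a C2-N4 distance of 1.50 Å at the reactant end of the path and then a C2-N4 distance of 1.88 Å at the transition state. The forecast of 1.92 Å for C2-N4 was 0.04 Å too long, which counts as a hit. C2-N4 at the transition state, 1.88 Å, is longer than C9-N8, 1.83 Å.

And how far has the whole bonding pattern moved at the saddle point? The bond orders are of Wiberg's kind, in the IAO basis and the charges are IAO charges, at B3LYP-D3(BJ)/def2-SVP. The bond order of C9-N8 at the transition state, 0.57, and that of C2-N4, 0.56, are about the same. Among the ring carbons stand a bond order of 1.25 for C9-C1 at the transition state, a bond order of 1.27 for C7-C2 and a bond order of 1.53 for C1-C7. The two nitrogen atoms share a bond order of 2.37 for N4-N8. For the breaking pair, the computed structure has a synchronicity of 0.97 at the transition state.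

What does the path look like from end to end? The path has a single stage, and along the path C2-N4 and C9-N8 change together. C9-N8 has covered 40% of the way to its product bond order at the transition state, and C2-N4 has covered 43% of the way to its product bond order. The two breaking bonds have made 41% of their change in bond order on average. The blind forecast that the transition state would be early does not hold: the transition state is central.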